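Bonds to make in `Fc1cccc([N:6]=[N+:7]=[N-:8])c1.C/[CH:4]=[CH:9]/C=O>>C[C@H:4]1[N:8]=[N:7][N:6](c2cccc(F)c2)[C@@H:9]1C=O`: N6-C9 and N8-C4. Bonds to break: none outright, but N6-N7 and C9-C4 each drops to a single bond. The step drawn here, read from left to right, is a 1,3-dipolar cycloaddition of an azide to an alkene.

The azide `[N-:8]=[N+:7]=[N:6]c1cccc(F)c1` is a benzene ring carrying fluorine meta to the azide group. The azide chain runs N6, N7, N8, with N6 on the ring carbon, the formal positive charge on N7 and the formal negative charge on the free end, N8. N6-N7 and N8-N7 are both drawn as double bonds.

The alkene `C/[CH:4]=[CH:9]/C=O` is crotonaldehyde, drawn trans. Its double bond joins C4 and C9. C4 bears a methyl group and a hydrogen; C9 bears a hydrogen and the formyl group, whose carbon-oxygen double bond is drawn the same on both sides of the arrow.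

The pairing is set by the drawing: N6, the nitrogen on the aromatic ring, bonds to C9, the carbon with the formyl group, and the free end N8 bonds to C4, the carbon with the methyl group. At the saddle point the reacting atoms N6, N7, N8, C4 and C9 form a ring of five atoms.

New in the product `C[C@H:4]1[N:8]=[N:7][N:6](c2cccc(F)c2)[C@@H:9]1C=O` is a five-membered triazoline ring. C4 now bears N8 beside its methyl group and hydrogen, and C9 bears N6 beside its formyl group and hydrogen. N6 keeps the aromatic ring and has three single bonds. N8-N7 is still drawn double, the formal charges are gone, and C4 and C9 are drawn as stereocentres.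

Gas phase, electronic energies, barriers from the separated molecules; the geometries come from B3LYP-D3(BJ)/def2-SVP. From B3LYP-D3(BJ)/def2-SVP to B3LYP-D3(BJ)/def2-TZVP this step's barrier goes from 13.0 kcal/mol to 17.6 kcal/mol: by +4.6 kcal/mol. Of its class 443 steps are computed alike: for them that move has a median of +4.2 kcal/mol, and eight of ten lie between +3.4 kcal/mol and +5.3 kcal/mol: this step lies inside that span. What to allow for on a next step of this class computed alike: 1.1 kcal/mol around the barrier at B3LYP-D3(BJ)/def2-SVP with the class's median added, as in eight of ten or more of these steps. This step's own sum, 17.2 kcal/mol, misses its barrier at B3LYP-D3(BJ)/def2-TZVP by 0.4 kcal/mol: within the allowance.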